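The reactant `C[C@H]1[NH:9][C@H:7]1C#N` is a saturated ring of three atoms, two carbons and one nitrogen. One ring carbon bears a methyl group; the other, C7, bears a cyano group and the hydrogen H7. The ring nitrogen N9 is bonded directly to C7 and carries one hydrogen of its own. With labels on the reacting atoms the step is written `C[C@H]1[NH:9][C@H:7]1C#N>>C[C@H]1[NH2+:9][C-:7]1C#N`. In the product `C[C@H]1[NH2+:9][C-:7]1C#N` the ring skeleton, the methyl group and the cyano group stand as they did. What has changed is the place of H7. C7-H7 breaks, and N9-H7 forms. As drawn, N9 now holds two hydrogens and a formal positive charge, and C7 holds a formal negative charge next to the cyano group. H7 travels between two atoms that are themselves bonded, so the reacting atoms C7, H7 and N9 form a ring of three atoms at the transition state.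

How high is the barrier of such a shift, and what can be said of it before this molecule itself is treated? An answer needs a convention for the energies: barriers are counted from the minimum at the reactant end of the path; unless something else is named they are given in electronic energy, in the gas phase, at ωB97M-V/def2-TZVP//B3LYP-D3(BJ)/def2-SVP. It also needs a set of related reactions whose barriers are at hand. The members of the class share this much: N9-H7 forms, and C7-H7 breaks, from one reactant molecule, in the data set of Grambow, Pattanaik and Green, computed anew at B3LYP-D3(BJ)/def2-SVP. Nothing else is shared by rule. The numbers of the class are counted over 52 of the reactions of this class from the data set of Grambow, Pattanaik and Green that we have computed anew, drawn by lot, each with a path of our own that joins its two ends. Where do these barriers lie? The anchor is a median barrier of the class of 75.6 kcal/mol in electronic energy above the minimum at the reactant end of the path. The spread around it is marked at one end by a 10th-percentile barrier of the class of 66.1 kcal/mol. At the other end stands a 90th-percentile barrier of the class of 88.1 kcal/mol.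

What does this set say about the present molecule? Applied to the case, the class card's estimate of 75.7 kcal/mol for the barrier in electronic energy above the minimum at the reactant end of the path at ωB97M-V/def2-TZVP//B3LYP-D3(BJ)/def2-SVP in the gas phase, made without this reaction, came out 13.1 kcal/mol too high. How reliable is such a reading of the set in its own terms? A test within the set yields a mean absolute error of 7.1 kcal/mol for the card's own estimate of the barrier in electronic energy (the median of the other members), each member left out in turn.

Next come the energies of the reaction itself. For the transfer of H7 the calculation finds a barrier of 62.6 kcal/mol in electronic energy above the minimum at the reactant end of the path at ωB97M-V/def2-TZVP//B3LYP-D3(BJ)/def2-SVP in the gas phase. The drawn product separates two formal charges on neighbouring ring atoms, which raises the question of where it lies relative to the reactant. The two minima are separated by a reaction energy of 40.7 kcal/mol in electronic energy between the minima at the two ends of the path at ωB97M-V/def2-TZVP//B3LYP-D3(BJ)/def2-SVP in the gas phase. As for the place of the saddle point along the path, this is a central transition state.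

The same procedure can be carried out for the geometry. Where does H7 stand between C7 and N9 at the saddle point? For the breaking bond the set offers a median C7-H7 length of 1.39 Å at the transition states of the class, bracketed by a 10th-percentile C7-H7 length of 1.35 Å and a 90th-percentile C7-H7 length of 1.60 Å. For this bond in the present molecule, the class card's estimate of 1.39 Å for C7-H7 at the transition state, made without this reaction, came out 0.04 Å too long. For the forming bond, the class card's estimate of 1.18 Å for N9-H7 at the transition state, made without this reaction, came out 0.03 Å too short. The optimised saddle point of this reaction has lengths of 1.21 Å for N9-H7 and 1.35 Å for C7-H7 at the transition state.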